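Student: What happens in `O=[CH:4][O:8][CH:9]1CC1>>O=[CH2:4].C1C[C:9]1=[O:8]`, and what should I allow for in its barrier when the kind of calculation differs?

Tutor: The bond to make is C4-H9, and the bonds to break are C9-H9 and C4-O8. The class of this step gathers steps that start from one molecule, drawn from two public data sets and recomputed alike, in each of which, as here, a carbon-hydrogen bond forms, a carbon-hydrogen bond breaks, a carbon-oxygen bond breaks and a carbon-oxygen single bond becomes a double bond. Membership goes by the changing bonds and by which of them share an atom, not by what else the molecule bears; the largest member has 9 non-hydrogen atoms.

Now let us look at the molecules, one at a time. The reactant is cyclopropyl formate, an ester. C4 is the formyl carbon: it carries a doubly bonded oxygen, one hydrogen and the single bond to O8. O8 is the ester oxygen, joined by single bonds to C4 and to C9. C9 belongs to a three-membered ring of carbon atoms. Besides O8, it bears H9 and its two ring neighbours, both methylene carbons.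

One molecule gives two. O8-C9 rises to a double bond, and the product that keeps the ring is cyclopropanone, with a carbonyl group at C9 and no hydrogen on that carbon. C4, now bearing its doubly bonded oxygen and two hydrogens, is the carbon of formaldehyde.

At the saddle point, C4, O8, C9 and H9 form a ring of four atoms.

Barriers from the minimum at the reactant end of the path, in electronic energy, in the gas phase, on geometries optimised at B3LYP-D3(BJ)/def2-SVP. 85.5 kcal/mol at M06-2X/def2-TZVP, 82.9 kcal/mol at ωB97M-V/def2-TZVP: this step's barrier moves by -2.6 kcal/mol between the two. Eight of ten of the 64 steps of its class computed alike show a move between -2.9 kcal/mol and -1.5 kcal/mol, with a median of -2.3 kcal/mol: this step lies inside that span. The barrier at ωB97M-V/def2-TZVP of a next step computed alike is estimated by its barrier at M06-2X/def2-TZVP with the class's median added, give or take 0.8 kcal/mol: in the class itself that held for eight of ten or more of the steps. With nothing added this step's barriers at M06-2X/def2-TZVP and at ωB97M-V/def2-TZVP lie 2.6 kcal/mol apart; the class's median added gives a sum of 83.2 kcal/mol, 0.3 kcal/mol away: within the allowance. The 64 steps counted include this step.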